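The forecaster thought first of the two structures as drawn, side by side.

`O=C(OC[CH:6]=[CH2:4])N1[C@H](C(S)=Nc2ccc(cc21)Cl)CC.c1([C:8]#[N+:1][O-:7])ccc(cc1)F>>C([C@@H]1N(C(OC[C@H:6]2[CH2:4][C:8](=[N:1][O:7]2)c2ccc(F)cc2)=O)c2cc(ccc2N=C1S)Cl)C`

The forecaster was shown the structures, the bonds that change, the method and what was asked, and no number. In the substrate, C4 is the terminal methylene of the double bond and C6 carries the oxymethylene group. In the fluorophenyl nitrile oxide, C8 bears the aryl ring and O7 is bonded to N1. In the product, C4-C8 and C6-O7 are new bonds, C4-C6 has dropped to a single bond and C8-N1 has dropped from a triple to a double bond.

This is a cycloaddition of a nitrile oxide to a terminal alkene.

How high should the barrier be? The forecaster judged the alkene to be essentially unactivated. It reasoned that the carbamate oxygen would act on the double bond only through a mild inductive withdrawal. That withdrawal should raise the barrier a little. The forecaster expected the large ring system to add dispersion attraction to the dipole in the gas phase. That attraction should lower the barrier and roughly cancel the withdrawal.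

How long should the forming bonds be at the saddle point? The forecaster reasoned that a high-energy dipole would give a strongly exothermic step and an early transition state. The forming bonds should therefore be long. The forecaster reasoned that C4-C8 would be shorter than C6-O7, because C4 would be open to the dipole and C8 would have the larger orbital coefficient. C6-O7 should be the longer bond at the more substituted carbon.

How high is the barrier in the calculation?

The source of energies and coordinates is OrbMol v2, which is a neural network potential. The potential imitates ωB97M-V with def2-TZVPD. Geometries and energies both carry a correction from a small network taught on related steps at the potential's target DFT level. Gas-phase electronic energy is meant, measured from the isolated molecules. This step has an 8.1 kcal/mol barrier. The blind guess of 11.0 kcal/mol for the barrier came out 2.9 kcal/mol too high. One initial conformer stands behind the barrier.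

What separates the two sides of the drawn step? The calculation puts them at an energy change of -56.2 kcal/mol, between the separate, relaxed molecules of both sides.

How far have the bonds changed at the saddle point? GFN2-xTB supplied the Wiberg bond orders and the charges. The forming bonds show a bond order of 0.26 for C4-C8 at the transition state and a bond order of 0.18 for C6-O7. Among the bonds present in the reactants, the same structure has a bond order of 1.70 for C4-C6, a bond order of 2.05 for C8-N1 and a bond order of 1.40 for N1-O7.

Has charge moved between the two molecules? Here the substrate has given up electron density at the transition state, and the fluorophenyl nitrile oxide has taken up electron density at the transition state.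

How long are the new bonds? The product side has C4-C8 at 1.50 Å at the product end of the path and a C6-O7 distance of 1.44 Å in the path's last minimum. The optimised saddle point shows C4-C8 of length 2.19 Å. The guess of 2.24 Å for C4-C8 lay 0.05 Å too long. At the oxygen, the same structure shows C6-O7 of length 2.29 Å at the saddle. The guess of 2.40 Å for C6-O7 lay 0.11 Å too long.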